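Can you take me through this step atom by atom, and then tell me what margin to keep on a further step of its kind?

Start with the groups at the reacting atoms in the step as drawn: `C[C:2](=[O:9])[O:1][CH2:5][CH2:6]c1ccoc1>>C[C:2]([OH:9])=[O:1].c1cc([CH:6]=[CH2:5])co1`. As drawn, from left to right, this step is an ester pyrolysis (syn elimination of an acid from a carboxylic or carbonic ester).

On the left stands one molecule, `C[C:2](=[O:9])[O:1][CH2:5][CH2:6]c1ccoc1`, an acetate ester. Its carbonyl carbon C2 carries a methyl group, the doubly bonded O9 and the singly bonded O1. O1 is joined to the methylene carbon C5, and C5 is joined to a second methylene carbon, C6, which holds H6 and a furan ring, bonded through a ring carbon. On the right stand two molecules. One is acetic acid, `C[C:2](=[O:1])[OH:9]`, in which C2 bears a hydroxyl group made of O9 and the former H6 and a double bond to O1. The other is a vinylfuran, `[CH2:5]=[CH:6]c1ccoc1`, in which the furan ring sits on C6 and C5 is a methylene end. H6 passes from C6 to O9: H6-O9 forms and H6-C6 breaks. C5-O1 breaks as well. C6-C5 rises to a double bond, O1-C2 rises to a double bond, and C2-O9 drops to a single bond.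

Electronic energies in the gas phase are used throughout; each reaction energy is taken between the separate, relaxed molecules of the two sides; only the level of the energy changes: the geometries are those of B3LYP-D3(BJ)/def2-SVP. For this step the calculation gives a reaction energy of 16.9 kcal/mol at B3LYP-D3(BJ)/def2-SVP and of 11.4 kcal/mol at B3LYP-D3(BJ)/def2-TZVP, a shift of -5.5 kcal/mol. In this class, with 220 steps counted, the shift has its median at -5.3 kcal/mol; -6.3 kcal/mol to -4.7 kcal/mol holds eight of ten; this step, one of those counted, lies inside that span. With a further step of this class in hand, take 5.3 kcal/mol off the value at B3LYP-D3(BJ)/def2-SVP, and the result estimates its reaction energy at B3LYP-D3(BJ)/def2-TZVP, with a margin of 1.0 kcal/mol, as far as that span reaches from the median; what the margin covers is the shift's spread among the counted steps, not the error of either level. On this step: 16.9 kcal/mol less 5.3 kcal/mol gives 11.6 kcal/mol, where B3LYP-D3(BJ)/def2-TZVP gives 11.4 kcal/mol, a gap of 0.2 kcal/mol, inside the margin.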